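I start with what is drawn. The molecule is `CCOC(=O)[C:7]1=[CH:5][CH:4]=[CH:1][C@@:3]1(C)[C:9](=O)OC`. I read a five-membered ring of carbons. C3 is the one saturated ring carbon, and it carries two groups: a methyl group and a methyl ester, whose carbonyl carbon is C9. C7 stands next to C3 on one side. It carries an ethyl ester and is double-bonded to C5. C1 stands next to C3 on the other side. It carries a hydrogen and is double-bonded to C4. C4 and C5 each carry a hydrogen and are joined by a single bond. So the ring holds a diene.

What can move? C9 can leave C3 and land on a neighbour. C3 has two ring neighbours, so I have a fork. One branch, as drawn: `CCOC(=O)[C:7]1=[CH:5][CH:4]=[CH:1][C@@:3]1(C)[C:9](=O)OC>>CCOC(=O)[C@:7]1([C:9](=O)OC)[CH:5]=[CH:4][CH:1]=[C:3]1C`. Here C9-C7 forms and C9-C3 breaks. C3-C1 and C4-C5 rise to double bonds, C1-C4 and C5-C7 drop to single bonds, and C7 ends up holding both esters. I call this the shift onto the substituted carbon. The other branch, as drawn: `CCOC(=O)[C:7]1=[CH:5][CH:4]=[CH:1][C@@:3]1(C)[C:9](=O)OC>>CCOC(=O)[C:7]1=[C:3](C)[C@H:1]([C:9](=O)OC)[CH:4]=[CH:5]1`. Here C9-C1 forms and C9-C3 breaks. C3-C7 and C4-C5 rise to double bonds, C1-C4 and C5-C7 drop to single bonds, and C1 ends up with a hydrogen and the methyl ester. I call this the shift away from the group. The same bond breaks on both branches. The receiving carbon is what differs.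

Now I take up what a forecaster expected from these structures alone. The forecaster reasoned that C9 would be electrophilic. It argued that the receiving carbon would have to donate density toward C9. The forecaster thought that C1 would be a good partner for this. It thought that the ethyl ester on C7 would pull density out of that position. The forecaster reasoned that landing on C7 would also put two esters side by side on one carbon. It expected that the other shift would keep the ethyl ester conjugated with the new diene. The forecaster expected that the shift away from the group would have the clearly lower barrier. It guessed a size for the gap between the two barriers as well.

The level is ωB97M-V/def2-TZVP//B3LYP-D3(BJ)/def2-SVP in the gas phase and the energies are given in electronic energy, unless something else is named; a barrier is counted from the reactant at its lowest located minimum. On the order of the two barriers, the blind forecast that the shift away from the group path would have the lower barrier holds: the barrier in electronic energy above the reactant at its lowest located minimum at ωB97M-V/def2-TZVP//B3LYP-D3(BJ)/def2-SVP in the gas phase on the shift away from the group path, 31.2 kcal/mol, is lower than that on the shift onto the substituted carbon path, 35.7 kcal/mol. The blind forecast of 3.0 kcal/mol for the gap by which the shift away from the group path would lie below the other, both barriers taken in electronic energy above the reactant at its lowest located minimum at ωB97M-V/def2-TZVP//B3LYP-D3(BJ)/def2-SVP in the gas phase, came out 1.5 kcal/mol too small, which counts as a hit.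

Next come the saddle points. Bond orders are Wiberg bond orders in the IAO basis, at B3LYP-D3(BJ)/def2-SVP. I take the branch to C7. The optimised structure has C9-C7 at 1.92 Å and C9-C3 at 1.95 Å at the transition state of the shift onto the substituted carbon path. C9-C7 has made 44% of its change in bond order. I take the branch to C1. C9-C1 at the transition state of the shift away from the group path, 1.91 Å, and C9-C3, 1.92 Å, are about the same. C9-C1 has made 43% of its change in bond order at the transition state of the shift away from the group path. Now the bond that breaks on both branches, C9-C3. The share of its change in bond order that C9-C3 has made at the transition state of the shift onto the substituted carbon path, 58%, and that at the transition state of the shift away from the group path, 56%, are about the same. On where each saddle point stands along its path, the transition state is central in both paths.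

I commit to the verdict now. The shift away from the group path is favoured over the shift onto the substituted carbon path, of the paths computed. In the calculation, the barrier in electronic energy above the reactant at its lowest located minimum at ωB97M-V/def2-TZVP//B3LYP-D3(BJ)/def2-SVP in the gas phase of the shift away from the group path lies 4.5 kcal/mol below that of the shift onto the substituted carbon path.

Then the products. The reaction energy in electronic energy between the separate, relaxed molecules of the two sides at ωB97M-V/def2-TZVP//B3LYP-D3(BJ)/def2-SVP in the gas phase on the shift onto the substituted carbon path, 4.5 kcal/mol, is higher than that on the shift away from the group path, -0.2 kcal/mol.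

As a last check I go back to the barriers. The calculation also has it that the barrier in electronic energy above the reactant at its lowest located minimum at B3LYP-D3(BJ)/def2-SVP in the gas phase on the shift onto the substituted carbon path, 33.6 kcal/mol, is higher than that on the shift away from the group path, 29.5 kcal/mol.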